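Notes on `[CH:4]#[N+:2][O-:7].COC(=O)C1=CC(=O)[CH:1]=[CH:5]C1=O>>COC(=O)C1=CC(=O)[C@@H:1]2[CH:4]=[N:2][O:7][C@@H:5]2C1=O`.

The forecaster thought at once that the C1-C5 double bond would be strongly electron-poor. As drawn, from left to right, this step is a 1,3-dipolar cycloaddition of a nitrile oxide to an alkene. Partner A is `[CH:4]#[N+:2][O-:7]`, which bears N2, C4 and O7, and partner B is `COC(=O)C1=CC(=O)[CH:1]=[CH:5]C1=O`, which bears C1 and C5.

Reading the drawing for myself: partner A is a chain of three atoms, with C4 carrying one hydrogen and a triple bond to N2, N2 a formal positive charge and O7 a formal negative charge. In partner B, C1 and C5 are neighbours in a six-membered ring, each bearing one hydrogen and each joined to a ring ketone carbon. The ester group stands on the other double bond of that ring. Two bonds form, C4-C1 and O7-C5, and C1-C5 drops to a single bond. C4-N2 is drawn as a double bond in the product, N2 and O7 stay joined, and a new ring of five atoms shares C1 and C5 with the old six-membered ring.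

The forecaster reasoned that the ring ketones and the ester group should pull electrons out of partner B. It reasoned that the empty orbital of the alkene would lie low, so the filled orbital of the dipole should dominate the interaction. The forecaster mistakenly argued that C4 should carry the larger coefficient of that filled orbital (in a nitrile oxide it is the oxygen that does). From that the forecaster expected C4-C1 to be the shorter of the two forming bonds at the saddle point, with O7-C5 noticeably longer. Both bonds should still be some way from their final lengths, and the forecaster pictured a central transition state. The forecaster judged that partner B should be about as activated as a ring enone can be, and that closing the five-membered ring onto the six-membered one should cost little. It concluded that these features should keep the barrier down, counted from the complex of the two partners.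

Now the calculation, and the geometry comes before any energy. The saddle point on this path has a single imaginary frequency of 415i cm-1. Along the path the bonds change in one stage. The new ring closes with C4-C1 at 1.52 Å at the product end of the path and O7-C5 at 1.46 Å. Now the saddle point itself, which has C4-C1 at 2.14 Å at the transition state. The forecast of 2.12 Å for C4-C1 proved 0.02 Å too short, which counts as a hit. The oxygen-carbon bond stands at O7-C5 at 2.33 Å. The forecast of 2.40 Å for O7-C5 proved 0.07 Å too long, which counts as a hit. C4-C1 makes up 75% of the stretching of the two forming bonds in the imaginary mode, and O7-C5 makes up 25% of the stretching of the two forming bonds in the imaginary mode.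

How far have the bonds come? For that question, charges are IAO charges and bond orders are Wiberg bond orders in the IAO basis, at B3LYP-D3(BJ)/def2-SVP. The two new bonds show a bond order of 0.33 for C4-C1 at the transition state and a bond order of 0.22 for O7-C5. The bonds already present in the two molecules stand at a bond order of 2.14 for C4-N2, a bond order of 1.52 for C1-C5 and a bond order of 1.44 for N2-O7. C4-C1 has covered 33% of the way to its product bond order, and O7-C5 has covered 24% of the way to its product bond order. The structure also has a synchronicity of 0.83 at the transition state. On average the two forming bonds stand at 29% of their change in bond order at the transition state. The blind forecast that the transition state would be central does not hold: the transition state is early. On charge, partner A has given up 0.06 e of charge at the transition state, and partner B has taken up 0.06 e of charge at the transition state.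

Now the energies. First the convention: unless something else is named, barriers are counted from the complex of the two partners and given in free energy (low modes after Grimme, 1 M), in the gas phase, at ωB97X-D/def2-TZVP//B3LYP-D3(BJ)/def2-SVP. What does it cost to bring the partners to their saddle-point shapes? Partner A takes an electronic distortion energy of partner A of 18.1 kcal/mol at B3LYP-D3(BJ)/def2-SVP in the gas phase. Partner B takes an electronic distortion energy of partner B of 4.4 kcal/mol at B3LYP-D3(BJ)/def2-SVP in the gas phase. What comes back on contact is an electronic interaction energy of -16.3 kcal/mol between the two distorted partners at the transition state at B3LYP-D3(BJ)/def2-SVP in the gas phase. Past the saddle point lies a reaction energy that comes to -27.9 kcal/mol between the minima at the two ends of the path, in free energy (low modes after Grimme, 1 M) at ωB97X-D/def2-TZVP//B3LYP-D3(BJ)/def2-SVP in the gas phase. And the climb itself? One set of structures, the saddle point and the minima on both sides as optimised at B3LYP-D3(BJ)/def2-SVP, gives a barrier in free energy (low modes after Grimme, 1 M) above the complex of the two partners in the gas phase of 15.2 kcal/mol at B3LYP-D3(BJ)/def2-SVP, 19.6 kcal/mol at M06-2X/6-311+G(d,p), 20.8 kcal/mol at M06-2X/def2-TZVP, 18.0 kcal/mol at ωB97M-V/def2-TZVP and 18.7 kcal/mol at ωB97X-D/def2-TZVP. The blind forecast of 14.0 kcal/mol for the barrier in free energy (low modes after Grimme, 1 M) above the complex of the two partners at ωB97X-D/def2-TZVP//B3LYP-D3(BJ)/def2-SVP in the gas phase proved 4.7 kcal/mol too low.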